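`O=C[C:1](C=O)=[S+:8][O-:2].CS[CH:6]=[CH2:5]`

Study notes: one saddle point, several barriers. C1 carries two aldehyde groups and is double-bonded to S8, a formally positive sulfur bonded to O2, the formally negative oxygen. On the other molecule, C6 carries the methylthio group and C5 is the unsubstituted methylene end of the double bond. The reaction as drawn is `O=C[C:1](C=O)=[S+:8][O-:2].CS[CH:6]=[CH2:5]>>CS[C@H:6]1[O:2][S:8][C:1](C=O)(C=O)[CH2:5]1`. As drawn, from left to right, this step is a 1,3-dipolar cycloaddition of a sulfine (a thiocarbonyl oxide) to an alkene. C1-C5 forms, and O2-C6 forms. The product as drawn contains a five-membered ring with one sulfur, one oxygen and three carbons. The saddle point between the two ends is the exo one.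

How high is this step? Which kind of energy goes with the number, and where does the count begin?

For these notes, the level is ωB97M-V/def2-TZVP//B3LYP-D3(BJ)/def2-SVP in the gas phase, the energies are given in electronic energy and a barrier is counted from the separated molecules, unless something else is named. The calculation finds a barrier that comes to 13.9 kcal/mol in electronic energy above the separated molecules at ωB97M-V/def2-TZVP//B3LYP-D3(BJ)/def2-SVP in the gas phase. Next on the ladder of energies comes a barrier that comes to 15.2 kcal/mol in electronic energy with zero-point energy above the separated molecules at ωB97M-V/def2-TZVP//B3LYP-D3(BJ)/def2-SVP in the gas phase. Enthalpy is the next rung. The enthalpy of activation is the enthalpy of the saddle point minus that of the starting molecules: electronic energy plus the zero-point and thermal terms plus the pressure-volume term. For this step the entry is a barrier that comes to 14.6 kcal/mol in enthalpy above the separated molecules at ωB97M-V/def2-TZVP//B3LYP-D3(BJ)/def2-SVP in the gas phase. Free energy is the next kind, and here the step has a barrier that comes to 28.4 kcal/mol in free energy (harmonic, 1 atm) above the separated molecules at ωB97M-V/def2-TZVP//B3LYP-D3(BJ)/def2-SVP in the gas phase. Going from electronic energy to free energy (harmonic, 1 atm) at B3LYP-D3(BJ)/def2-SVP in the gas phase raises the barrier, counted from the separated molecules, by 14.5 kcal/mol. The treatment of the low modes is a further choice, and it brings a barrier that comes to 28.9 kcal/mol in free energy (low modes after Grimme, 1 atm) above the separated molecules at ωB97M-V/def2-TZVP//B3LYP-D3(BJ)/def2-SVP in the gas phase. The standard state is the remaining choice. With the harmonic treatment the step then has a barrier that comes to 26.5 kcal/mol in free energy (harmonic, 1 M) above the separated molecules at ωB97M-V/def2-TZVP//B3LYP-D3(BJ)/def2-SVP in the gas phase. With the Grimme treatment it has a barrier that comes to 27.0 kcal/mol in free energy (low modes after Grimme, 1 M) above the separated molecules at ωB97M-V/def2-TZVP//B3LYP-D3(BJ)/def2-SVP in the gas phase.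

Now the zero. Where does the count start: with the partners apart, or with the two sitting in a complex? Counted from the complex of the two partners the barrier in electronic energy at B3LYP-D3(BJ)/def2-SVP in the gas phase is 9.5 kcal/mol higher than counted from the separated molecules. Keep basis-set superposition in mind: with a double-zeta basis, partners that sit close use each other's basis functions, so the complex and the saddle point both come out a few kcal/mol too low relative to the separated molecules.

The calculation reaches a barrier that comes to 20.2 kcal/mol in electronic energy above the complex of the two partners at ωB97M-V/def2-TZVP//B3LYP-D3(BJ)/def2-SVP in the gas phase. The same saddle point also stands at a barrier that comes to 22.7 kcal/mol in free energy (harmonic, 1 atm) above the complex of the two partners at ωB97M-V/def2-TZVP//B3LYP-D3(BJ)/def2-SVP in the gas phase. With the Grimme treatment of the low modes, the entry is a barrier that comes to 21.9 kcal/mol in free energy (low modes after Grimme, 1 atm) above the complex of the two partners at ωB97M-V/def2-TZVP//B3LYP-D3(BJ)/def2-SVP in the gas phase.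

Where does the step lead?

The step has a -32.0 kcal/mol reaction energy in electronic energy between the minima at the two ends of the path at ωB97M-V/def2-TZVP//B3LYP-D3(BJ)/def2-SVP in the gas phase. The path also has a -33.0 kcal/mol reaction energy in electronic energy between the minima at the two ends of the path at B3LYP-D3(BJ)/def2-SVP in the gas phase.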